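A methyl group and a fluorine-bearing vinyl group stand at the two ends of the reacting chain in `C=C(F)/[CH:8]=[CH:3]\[CH:4]=[CH:6]/[CH3:1]>>C=C(F)[CH2:8]/[CH:3]=[CH:4]\[CH:6]=[CH2:1]`. The step drawn here, read from left to right, is a [1,5]-sigmatropic hydrogen shift. The reactant is an open-chain triene whose three carbon-carbon double bonds form one unbroken conjugated run. C1 is the methyl carbon, and H1 is one of its three hydrogens. C1 is attached to C6, C6 is double-bonded to C4, C4 is singly bonded to C3, and C3 is double-bonded to C8. Each of C6, C4, C3 and C8 carries one hydrogen, and C6, C4 and C3 carry no other substituent. The remaining neighbour of C8 is the carbon that bears the fluorine, and this carbon also holds a terminal methylene through the third double bond, which carries no labels. The fluorine therefore stands on the atom next to C8, outside the labelled chain. Both labelled double bonds are drawn cis. In the step, H1-C1 breaks and H1-C8 forms. Along the chain between these two carbons, C3-C8 drops to a single bond and C6-C4 drops to a single bond, while C1-C6 rises to a double bond and C4-C3 rises to a double bond. The product `[CH2:1]=[CH:6]/[CH:4]=[CH:3]\[CH2:8]C(=C)F` has a new terminal methylene at C1, a new cis double bond between C3 and C4, and at C8 a methylene group bearing H1, which separates the new diene from the unchanged fluoroalkene. On geometries from B3LYP-D3(BJ)/def2-SVP throughout: electronic energies in the gas phase, with barriers from the reactant at its lowest located minimum. Between M06-2X/def2-TZVP and ωB97M-V/def2-TZVP this step's barrier moves by -0.5 kcal/mol: from 41.0 kcal/mol to 40.5 kcal/mol. The class's own record, 502 steps computed alike: a median move of +0.2 kcal/mol, eight of ten from -0.4 kcal/mol to +1.0 kcal/mol: this step lies under the lower end of that span. The class's median move, +0.2 kcal/mol, is small: what counts on a next step of this class computed alike is the allowance: the barrier at M06-2X/def2-TZVP with the median added came within 0.8 kcal/mol of the barrier at ωB97M-V/def2-TZVP in eight of ten or more of these steps. For this step the sum is 41.2 kcal/mol and the barrier at ωB97M-V/def2-TZVP 40.5 kcal/mol: 0.7 kcal/mol apart, within the allowance.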